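`CN[CH:1]1[O:7][CH:5]1N`

A methylamino group sits on C1 and an amino group on C5 in the reaction as drawn, `CN[CH:1]1[O:7][CH:5]1N>>CN[C:1](=[O:7])[CH2:5]N`. What changes in this step is this: a carbon-hydrogen bond forms, a carbon-hydrogen bond breaks, a carbon-oxygen bond breaks and a carbon-oxygen single bond becomes a double bond; the class of this step holds steps that start from one molecule, taken from two public data sets and computed anew, that share one pattern of such changes with it. The class takes in which changing bonds share an atom and leaves out all else in a structure; in size the members go up to 9 non-hydrogen atoms. The reactant `CN[CH:1]1[O:7][CH:5]1N` is an epoxide: C1, C5 and O7 make up a three-membered ring. C1 bears O7, C5, H1 and the nitrogen of the methylamino group. C5 bears O7, C1, one unnamed hydrogen and the nitrogen of the amino group. The nitrogen of the methylamino group carries a methyl group and one hydrogen, and the nitrogen of the amino group carries two hydrogens. The C1-H1 bond breaks and the C5-H1 bond forms, so H1 ends up on the neighbouring ring carbon. The C5-O7 bond breaks, which opens the three-membered ring, and C1-O7 rises to a double bond. The product `CN[C:1](=[O:7])[CH2:5]N` is an open-chain amide: C1 is now a carbonyl carbon with O7 as its oxygen and the methylamino group on its nitrogen side, and C5 is a methylene carbon that bears the former H1, the unnamed hydrogen and the amino group. The two barriers told here count from the minimum at the reactant end of the path; in this class one molecule passes through the saddle point; all at B3LYP-D3(BJ)/def2-SVP in the gas phase, the geometries and harmonic frequencies too. To the electronic barrier is added the change in zero-point energy, the energy that a molecule's vibrations keep even at absolute zero. This step's barrier goes from 29.6 kcal/mol in electronic energy to 26.8 kcal/mol with zero-point energy: by -2.8 kcal/mol. -4.3 kcal/mol is the median correction over 63 of the class's steps, and -5.5 kcal/mol to -3.4 kcal/mol holds four in five of them; the step told here lies over that range. To estimate a further step of this class, take 4.3 kcal/mol off its electronic barrier and expect to be within 1.2 kcal/mol, as for at least four in five counted steps. For this step the median correction gives 25.3 kcal/mol, the computed barrier 26.8 kcal/mol: a gap of 1.5 kcal/mol, outside the margin.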